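What actually changes, atom by atom, when this step is drawn as `COc1ccc([C@H:2]([C:9]#[CH:7])[O:4][S:6]C)cc1>>COc1ccc([CH:2]=[C:9]=[CH:7][S@@:6](C)=[O:4])cc1`?

Let us start with what sits on the reacting atoms. C2 carries one hydrogen, a benzene ring with a methoxy group para to C2, the oxygen O4 and the alkyne carbon C9. C9 is triply bonded to C7, the terminal carbon, which bears one hydrogen. O4 is joined to S6, and S6 bears a methyl group.

The step drawn here, read from left to right, is a [2,3]-sigmatropic rearrangement of a propargylic sulfenate to an allenyl sulfoxide.

The left-hand molecule is the sulfenate, and its stereocentre is C2, drawn with a defined configuration. The right-hand molecule is the allenyl sulfoxide, in which C2, C9 and C7 make up the allene and the stereocentre is S6. The new bond is C7-S6, and C2-O4 breaks. O4-S6 rises to a double bond. C2-C9 rises to a double bond as well. C7-C9 is drawn triple on the left and double on the right. On the right, the sulfur carries three partners: the methyl group, O4 and C7. At the transition state, C2, C9, C7, S6 and O4 form a ring of five atoms.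

The energies are electronic, in the gas phase; a reaction energy is the difference between the reactant and the product, each at its lowest located minimum; the geometries come from B3LYP-D3(BJ)/def2-SVP and stay the same at both levels. This step's reaction energy is -4.0 kcal/mol at M06-2X/def2-TZVP and -5.4 kcal/mol at ωB97M-V/def2-TZVP, a shift of -1.4 kcal/mol. For this class (138 counted steps), the median shift is -2.6 kcal/mol, with eight of ten between -3.4 kcal/mol and -1.9 kcal/mol; this step, one of those counted, lies over that span. With a further step of this class in hand, the class's rule gives that step's reaction energy at ωB97M-V/def2-TZVP as the one at M06-2X/def2-TZVP less 2.6 kcal/mol, give or take 0.8 kcal/mol, as far as that span reaches from the median; the margin tells how well the one level can stand in for the other in this class, not how accurate either is. Worked on this step, -4.0 kcal/mol less 2.6 kcal/mol makes -6.6 kcal/mol; the value computed at ωB97M-V/def2-TZVP is -5.4 kcal/mol; the difference, 1.2 kcal/mol, is outside the margin; without the median shift the two values lie 1.4 kcal/mol apart.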